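Which bonds must be made and broken in `COC(=O)[C:1]1=[C:4](Cl)[C:7](=O)[C:5](=[O:2])[O:9]1>>COC(=O)[C:1]([C:4](Cl)=[C:7]=O)=[O:9].[C-:5]#[O+:2]`, and how high is the barrier of this step? As drawn, from left to right, this step is a loss of carbon monoxide from a furan-2,3-dione to an alpha-oxoketene. Two bonds have to break, O9-C5 and C5-C7, and no bond has to form between atoms that are apart in the reactant. Both of these bonds end at C5, and they are the two ring bonds that C5 has. The reactant `COC(=O)[C:1]1=[C:4](Cl)[C:7](=O)[C:5](=[O:2])[O:9]1` is a five-membered ring of C1, C4, C7, C5 and O9. C1 carries the methyl ester group and is joined to C4 by the ring's double bond and to O9 by a single bond. C4 carries the chlorine atom. C7 is a ketone carbon, bonded to C4 and C5 within the ring. C5 is the other carbonyl carbon of the ring, doubly bonded to O2 and singly bonded to O9. No ring atom bears a hydrogen. Neither the ester group nor the chlorine atom takes part in a bond that changes. Four bonds change their order as drawn: O9-C1 rises to a double bond, C5-O2 rises to a triple bond, C7-C4 rises to a double bond, and C4-C1 drops to a single bond. The ring is gone in the products. C5 and O2 leave as carbon monoxide `[C-]#[O+]`. The open chain `COC(=O)[C:1](=[O:9])[C:4](Cl)=[C:7]=O` has O9 as a ketone oxygen on C1, beside the ester group, and C7 keeps its oxygen as the ketene carbon on the chlorine-bearing C4. Gas phase, electronic energies, barriers from the reactant at its lowest located minimum; the geometries come from B3LYP-D3(BJ)/def2-SVP. Between B3LYP-D3(BJ)/def2-SVP and ωB97M-V/def2-TZVP this step's barrier moves by -0.9 kcal/mol: from 30.5 kcal/mol to 29.6 kcal/mol. Eight of ten of the 219 steps of its class computed alike show a move between -2.4 kcal/mol and +0.3 kcal/mol, with a median of -0.5 kcal/mol: this step lies inside that span. Between B3LYP-D3(BJ)/def2-SVP and ωB97M-V/def2-TZVP the class's median move is small, -0.5 kcal/mol: on a next step of this class computed alike it is the allowance that counts: 1.9 kcal/mol around the barrier at B3LYP-D3(BJ)/def2-SVP with the median added, as in eight of ten or more of these steps. Tried on this step: 30.0 kcal/mol expected, 29.6 kcal/mol found at ωB97M-V/def2-TZVP: off by 0.4 kcal/mol, inside the allowance.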